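The dimethoxyboryl member: `CC(=O)[N-:6][N+:7](C)=[CH2:8].COB(OC)[C:1]#[CH:5]>>COB(OC)[C:1]1=[CH:5][N:6](C(C)=O)[N:7](C)[CH2:8]1`

The isopropyl member: `CC(=O)[N-:6][N+:7](C)=[CH2:8].CC(C)[C:1]#[CH:5]>>CC(=O)[N:6]1[N:7](C)[CH2:8][C:1](C(C)C)=[CH:5]1`

The two reactions shown share their class: either one, taken from left to right as drawn, is a 1,3-dipolar cycloaddition of an azomethine imine to an alkyne.

Same in both: the left-hand side holds the same azomethine imine, with an acetyl group on N6, a methyl group on N7 and a methylene end at C8; N6 is drawn with the negative charge and N7 with the positive one. Beside it stands a terminal alkyne, C1 triple-bonded to C5, with a hydrogen on C5. The right-hand side of each member is a single molecule with a five-membered ring. Its ring atoms in order are C1, C5, N6, N7 and C8, and C8 closes back onto C1. C8-C1 forms and N6-C5 forms. C8-N7, drawn double on the left, drops to a single bond. C1-C5 is drawn triple on the left and double on the right. The formal charges on N6 and N7 are gone on the right. The one group that is changed sits on C1: the dimethoxyboryl member has the dimethoxyboryl group there, attached through boron, and the isopropyl member has the isopropyl group, attached through its central carbon. On the left-hand side that group stands on an alkyne carbon, on the right-hand side on a ring carbon. In both members it is C1 that carries it, directly on an atom whose bonds change.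

For both members the reaction energy is taken between the separate, relaxed molecules of the two sides, right-hand side less left-hand side; what is compared throughout is the electronic reaction energy in the gas phase; reaction energies are ranked with their signs, the more negative being the lower, and not ranked at 1.0 kcal/mol or less apart; the structures of reactants and products were optimised once, at B3LYP-D3(BJ)/def2-SVP, and both levels use them.

The dimethoxyboryl member's reaction energy at B3LYP-D3(BJ)/def2-SVP amounts to -63.3 kcal/mol, the isopropyl member's to -64.0 kcal/mol; neither is named as the lower, since 0.7 kcal/mol is too close to call.

Taken at ωB97M-V/def2-TZVP, the reaction energy is -61.3 kcal/mol in the dimethoxyboryl member's case and -62.4 kcal/mol in the isopropyl member's: the isopropyl member is lower in reaction energy by 1.1 kcal/mol.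

On paper, the isopropyl member's reaction forwards and the dimethoxyboryl member's backwards add up to an exchange, whose energy is the isopropyl member's reaction energy less the dimethoxyboryl member's.

On going from B3LYP-D3(BJ)/def2-SVP to ωB97M-V/def2-TZVP the reaction energy of the dimethoxyboryl member shifts by +2.0 kcal/mol, the one of the isopropyl member by +1.6 kcal/mol; the difference between the two changes by 0.4 kcal/mol, from -0.7 kcal/mol to -1.1 kcal/mol.

In this class, where 263 pairs of 257 reactions are counted, this change of level shifts a reaction energy by 1.8 kcal/mol and the difference within a pair by 0.5 kcal/mol, median sizes; in eight pairs out of ten the difference changes by at most 0.9 kcal/mol; a lower member is named at B3LYP-D3(BJ)/def2-SVP in 197 pairs; at ωB97M-V/def2-TZVP that member stays lower in 190, gives way in none, and the call is too close in 7; this pair was itself counted for the class.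

If a pair is a new one of this class, take the difference at ωB97M-V/def2-TZVP to be its value at B3LYP-D3(BJ)/def2-SVP: within 0.9 kcal/mol of that value eight times out of ten; the lower member stays the lower in 190 of 197 pairs that can be ranked; one reaction energy alone shifts by 1.8 kcal/mol in the median, at least double the 0.5 kcal/mol of a difference; the counts compare one setting with the other and give no verdict on either level.

For this pair the rule is off by 0.4 kcal/mol, a miss within the 0.9 kcal/mol that covers eight pairs in ten; no ranking can be given at B3LYP-D3(BJ)/def2-SVP; at ωB97M-V/def2-TZVP the isopropyl member is the lower.

How often such an estimate holds was counted on some computed cases of the class; for further cases it may hold less often.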